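Exam question: for the step `C/[C:2]([CH3:7])=[CH:10]/[N-:3][N+:4]#[C:9]c1ccccc1>>C[C:2](=[CH2:7])/[CH:10]=[N:3]\[N:4]=[CH:9]\c1ccccc1`, describe the transition state and give the height of the barrier.

Which carbon holds H7 closer at the transition state, C7 or C9?

The step drawn here, read from left to right, is a [1,6] shift of hydrogen from a methyl group, cis to the dipole on the far carbon of the vinyl group, to the nitrile carbon of an N-vinyl nitrile imine, giving an azine. This shift is one of two rival steps of this nitrile imine, and this record does not show it to beat the other, ring closure to a 4H-pyrazole.

Start with the drawing. In the reactant, C2 carries two methyl groups, and C7 is the carbon of one of them, bearing H7. A double bond joins C2 to C10, and C10 is bonded to N3. N3 carries the formal minus charge and is bonded to N4, which carries the formal plus charge. N4 is triple-bonded to C9, and C9 bears the phenyl group. One bond forms, H7-C9, and one breaks, H7-C7. In the chain between these two carbons, the drawing shows more. C7-C2 rises to a double bond, C10-N3 rises to a double bond, C2-C10 drops to a single bond, and N4-C9 drops to a double bond.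

Three questions remain open. Where does the transition state lie between reactant and product, what charge does the moving hydrogen carry, and what does the passage cost?

The calculation locates a saddle point with a single imaginary frequency of 1294i cm-1. For the opening question, H7-C7 at the transition state, 1.34 Å, is shorter than H7-C9, 1.38 Å. Bond orders are Wiberg bond orders in the IAO basis and charges are IAO charges, at B3LYP-D3(BJ)/def2-SVP. The transition state has an H7-C7 bond order of 0.50 at the transition state and an H7-C9 bond order of 0.43. H7-C7 stands at 48% of its change in bond order, and H7-C9 stands at 46% of its change in bond order. H7-C7 and H7-C9 are about equally far along at the transition state, and this is a central transition state.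

What of the chain itself? The optimised structure has a C7-C2 bond order of 1.27 at the transition state and a C10-N3 bond order of 1.32. Beside these stand a C2-C10 bond order of 1.49 and an N4-C9 bond order of 1.89. Along the path the bonds change in one stage.

As for the moving hydrogen, H7 has a charge of 0.13 e on H7 at the reactant end of the path and a charge of 0.12 e on H7 at the transition state.

Now the cost. Unless something else is named, barriers are counted from the reactant at its lowest located minimum and given in electronic energy, in the gas phase, at ωB97M-V/def2-TZVP//B3LYP-D3(BJ)/def2-SVP. The calculation gives a barrier of 22.1 kcal/mol above the reactant at its lowest located minimum, in electronic energy at ωB97M-V/def2-TZVP//B3LYP-D3(BJ)/def2-SVP in the gas phase. What does a polar continuum do to this? At B3LYP-D3(BJ)/def2-SVP, in electronic energy, the SMD (solvation model based on density) continuum model of acetonitrile in place of the gas phase moves the barrier, counted from the reactant at its lowest located minimum, by 0.1 kcal/mol: the two values count as about the same.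

Where does the step end? The azine closes the path with a reaction energy that comes to -30.1 kcal/mol between the reactant and the product, each at its lowest located minimum, in electronic energy at ωB97M-V/def2-TZVP//B3LYP-D3(BJ)/def2-SVP in the gas phase.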